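Let us start with what the forecaster had in front of it. It saw the structures, the bonds that change and what was being asked, and it saw no number of the calculation. We write the same thing on the board: `Clc1ccccc1[S@@:6](=[O:5])[S:7][CH:8]1CCCC1>>Clc1ccccc1[S:6][OH:5].C1CC[C:8](=[S:7])C1`.

The step drawn here, read from left to right, is a syn elimination of a thiosulfinate over five centres, giving a thiocarbonyl compound and a sulfenic acid.

We read the left side slowly. S6 carries the ortho-chlorophenyl ring, a double bond to O5 and a single bond to S7. S7 is joined to C8, a carbon of the cyclopentyl ring, and C8 bears H8. In the drawing H8-O5 forms, while H8-C8 and S7-S6 break. C8-S7 rises to a double bond and S6-O5 drops to a single bond. At the transition state the reacting atoms form a ring of five atoms.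

Now we follow the forecaster's argument. The forecaster reasoned that the ortho-chlorophenyl group should make O5 a slightly poorer base and should help the departing sulfenic acid, and it judged that these two effects would roughly cancel. It thought that the two alkyl arms at C8 would support the emerging carbon-sulfur double bond. The forecaster reasoned that stretching S7-S6 should be cheap, since a sulfur-sulfur bond would be long and weak. It judged that the ring of five atoms would be comfortable, with the long sulfur bonds giving it room. The forecaster inferred a figure for the barrier from these points. It pictured H8 roughly midway between C8 and O5, and it guessed a length for H8-O5 from that picture. It expected S7-S6 to be stretched at the saddle point, and it guessed a length for that bond too. The forecaster reasoned that the heavy atoms and the hydrogen should have moved equally far, and it concluded that the transition state would be central.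

We turn to the calculation, and we fix the convention for the energies: unless something else is named, an energy here is an electronic energy with zero-point energy at ωB97M-V/def2-TZVP on geometries from B3LYP-D3(BJ)/def2-SVP in the gas phase and a barrier is counted from the reactant at its lowest located minimum. How high is the climb? The calculation arrives at a barrier that comes to 24.2 kcal/mol in electronic energy with zero-point energy above the reactant at its lowest located minimum at ωB97M-V/def2-TZVP//B3LYP-D3(BJ)/def2-SVP in the gas phase. The blind forecast of 27.0 kcal/mol for the barrier in electronic energy with zero-point energy above the reactant at its lowest located minimum at ωB97M-V/def2-TZVP//B3LYP-D3(BJ)/def2-SVP in the gas phase proved 2.8 kcal/mol too high. Setting `OSc1ccccc1Cl` and `S=C1CCCC1` against `O=[S@@](SC1CCCC1)c1ccccc1Cl`, we write down a reaction energy that comes to 11.6 kcal/mol in electronic energy with zero-point energy between the separate, relaxed molecules of the two sides at ωB97M-V/def2-TZVP//B3LYP-D3(BJ)/def2-SVP in the gas phase.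

Next we take the geometry, beginning with the hydrogen in transit. Its carbon side runs from an H8-C8 distance of 1.10 Å at the reactant end of the path to an H8-C8 distance of 1.34 Å at the transition state. On its oxygen side we note an H8-O5 distance of 0.99 Å at the product end of the path, and beside it an H8-O5 distance of 1.25 Å at the transition state. The forecast of 1.35 Å for H8-O5 proved 0.10 Å too long, which counts as a hit. The sulfur-sulfur bond runs from an S7-S6 distance of 2.21 Å at the reactant end of the path to an S7-S6 distance of 2.62 Å at the transition state. The forecast of 2.55 Å for S7-S6 proved 0.07 Å too short, which counts as a hit.

How far has each bond come? We need one more convention here: the bond orders are of Wiberg's kind, in the IAO basis and the charges are IAO charges, at B3LYP-D3(BJ)/def2-SVP. The optimised saddle point has H8-O5 with a bond order of 0.43 at the transition state, H8-C8 with a bond order of 0.44 and S7-S6 with a bond order of 0.37. Beside them we write C8-S7 with a bond order of 1.36 and S6-O5 with a bond order of 1.10. At S6 we find a charge of 0.98 e on S6 at the reactant end of the path and a charge of 0.71 e on S6 at the transition state. At O5 the pair is a charge of -0.81 e on O5 at the reactant end of the path and a charge of -0.65 e on O5 at the transition state. H8 carries a charge of 0.15 e on H8 at the reactant end of the path and a charge of 0.24 e on H8 at the transition state. The path has a single stage, and along the path H8-O5 and H8-C8 change together. On average the three forming and breaking bonds stand at 52% of their change in bond order at the transition state, with a synchronicity of 0.99 at the transition state. At the transition state, H8-O5, H8-C8 and S7-S6 are about equally far along. The blind forecast that the transition state would be central holds: the transition state is central.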